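The bonds to be broken and the bonds that gain order are named by their atom labels in `O=[C:5]1[CH2:4][C@@H:6](c2cccc(Cl)c2)[O:7]1>>O=[C:5]=[CH2:4].Clc1cccc([CH:6]=[O:7])c1`. The step drawn here, read from left to right, is a [2+2] cycloreversion of a beta-lactone to a ketene and a carbonyl compound. C4-C6 and O7-C5 are the two bonds that break, and they share no atom. The other two bonds of the ring, C4-C5 and C6-O7, stay between the same partners and change in order. The reactant `O=[C:5]1[CH2:4][C@@H:6](c2cccc(Cl)c2)[O:7]1` is a four-membered ring of C4, C5, O7 and C6, and all four ring bonds take part in the step. Between the atoms of this ring, no bond forms that was absent in the reactant. C5 is the carbonyl carbon of the lactone: it bears an oxygen by a double bond outside the ring, and that oxygen is drawn the same way on both sides of the arrow. C4 is a methylene carbon with two hydrogens, set between C5 and C6. C6 is the one stereocentre of the molecule; beyond C4 and O7 it bears a hydrogen and a phenyl ring with a chlorine meta to the point of attachment. O7 is the ring oxygen, joined to C5 and C6. The ring opens into two molecules. In `[CH2:4]=[C:5]=O`, C4-C5 rises to a double bond, so C5 carries two double bonds, one to C4 and one to its oxygen, and C4 remains a methylene end. In `[O:7]=[CH:6]c1cccc(Cl)c1`, C6-O7 rises to a double bond, and C6, bearing the hydrogen and the aryl ring, is now the aldehyde carbon. Counted from the reactant at its lowest located minimum: electronic energies, gas phase, geometries from B3LYP-D3(BJ)/def2-SVP throughout. Between B3LYP-D3(BJ)/def2-SVP and ωB97M-V/def2-TZVP this step's barrier moves by +7.2 kcal/mol: from 46.4 kcal/mol to 53.6 kcal/mol. For that change the class's median is +5.4 kcal/mol over 161 steps computed alike; eight of ten lie between +3.5 kcal/mol and +7.9 kcal/mol; this step lies inside that span. A next step of this class computed alike: its barrier at B3LYP-D3(BJ)/def2-SVP plus the class's median, give or take 2.5 kcal/mol, is what to expect at ωB97M-V/def2-TZVP: it held in eight of ten or more of these steps. Tried on this step: 51.8 kcal/mol expected, 53.6 kcal/mol found at ωB97M-V/def2-TZVP: off by 1.8 kcal/mol, inside the allowance.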